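`Fc1ccc(/[CH:8]=[CH:1]/[CH:6]=[CH2:7])cc1.C[C:3]#[C:2]C#N`

Six atoms make up the ring in which the bonds change at the saddle point, C7, C6, C1, C8, C3 and C2, and the step that holds them is `Fc1ccc(/[CH:8]=[CH:1]/[CH:6]=[CH2:7])cc1.C[C:3]#[C:2]C#N>>C[C:3]1=[C:2](C#N)[CH2:7][CH:6]=[CH:1][C@@H:8]1c1ccc(F)cc1`. What can be read from the drawing alone? C7 is the methylene end of the chain, and C8 carries the fluorophenyl ring. C2 carries the cyano group, and C3 carries the methyl group. Two bonds form, C7-C2 and C8-C3, and they close a six-membered ring in the product. C7-C6 and C1-C8 each drop to a single bond, C6-C1 rises to a double bond, and C2-C3 is drawn triple on the left and double on the right. The step drawn here, read from left to right, is a Diels-Alder reaction with an alkyne as the dienophile.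

What has to be known before a barrier means anything? Its level. The saddle point and the minima on both sides were optimised at B3LYP-D3(BJ)/def2-SVP, and every other level here is a single point on those structures. Unless something else is named, barriers are counted from the separated molecules and given in electronic energy, in the gas phase, at B3LYP-D3(BJ)/def2-SVP.

Two questions stay open. What does each change of level do to the barrier, and what barrier stands at each level?

Begin with a change of functional on the same basis set. Going from B3LYP-D3(BJ)/def2-SVP to ωB97X-D/def2-SVP//B3LYP-D3(BJ)/def2-SVP, in electronic energy in the gas phase, raises the barrier, counted from the separated molecules, by 3.6 kcal/mol. Now keep that functional and change the basis set. Going from B3LYP-D3(BJ)/def2-SVP to ωB97X-D/6-311+G(d,p)//B3LYP-D3(BJ)/def2-SVP, in electronic energy in the gas phase, raises the barrier, counted from the separated molecules, by 4.7 kcal/mol. The remaining level brings another functional and another basis set. Going from B3LYP-D3(BJ)/def2-SVP to ωB97M-V/def2-TZVP//B3LYP-D3(BJ)/def2-SVP, in electronic energy in the gas phase, raises the barrier, counted from the separated molecules, by 4.7 kcal/mol.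

Those are differences, and a sceptic also asks for the values behind them. The level of the structures themselves has a barrier that comes to 17.0 kcal/mol above the separated molecules, in electronic energy at B3LYP-D3(BJ)/def2-SVP in the gas phase. The same saddle point then carries a barrier that comes to 20.6 kcal/mol above the separated molecules, in electronic energy at ωB97X-D/def2-SVP//B3LYP-D3(BJ)/def2-SVP in the gas phase. With the change of basis set, the calculation arrives at a barrier that comes to 21.7 kcal/mol above the separated molecules, in electronic energy at ωB97X-D/6-311+G(d,p)//B3LYP-D3(BJ)/def2-SVP in the gas phase. The remaining single point yields a barrier that comes to 21.7 kcal/mol above the separated molecules, in electronic energy at ωB97M-V/def2-TZVP//B3LYP-D3(BJ)/def2-SVP in the gas phase.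

One more quantity needs checking: what separates the two sides of the reaction, taken in the same order of levels? The level of the structures has a reaction energy of -57.5 kcal/mol between the separate, relaxed molecules of the two sides, in electronic energy at B3LYP-D3(BJ)/def2-SVP in the gas phase. Next stands a reaction energy of -66.2 kcal/mol between the separate, relaxed molecules of the two sides, in electronic energy at ωB97X-D/def2-SVP//B3LYP-D3(BJ)/def2-SVP in the gas phase. After that comes a reaction energy of -61.6 kcal/mol between the separate, relaxed molecules of the two sides, in electronic energy at ωB97X-D/6-311+G(d,p)//B3LYP-D3(BJ)/def2-SVP in the gas phase. The list closes with a reaction energy of -61.1 kcal/mol between the separate, relaxed molecules of the two sides, in electronic energy at ωB97M-V/def2-TZVP//B3LYP-D3(BJ)/def2-SVP in the gas phase.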